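Bonds to make and break, read off `C[C:2](C)=[CH:9][CH2:8][O:1][S@@:5](=O)c1ccccc1F>>C[C:2](C)([CH:9]=[CH2:8])[S:5](=O)(c1ccccc1F)=[O:1]`: C2-S5 has to form and C8-O1 has to break. The step drawn here, read from left to right, is a [2,3] rearrangement of an allyl sulfinate to an allyl sulfone.

Start with the left-hand side. The reactant is one neutral molecule, with a five-carbon allyl unit joined through O1 to S5. C8 is a methylene carrying O1, C9 bears one hydrogen, and C2 is the other alkene carbon, with two methyl groups and no hydrogen on it. S5 carries O1, a second oxygen drawn double and an ortho-fluorophenyl ring, and the drawing gives this sulfur a defined configuration. Note to self: the carbon that loses oxygen and the carbon that takes sulfur are different atoms, C8 and C2, with C9 between them. On the carbon side, C2-C9 drops to a single bond and C9-C8 rises to a double bond. On the sulfur side, O1-S5 rises to a double bond. At the saddle point the reacting atoms C2, C9, C8, O1 and S5 form a ring of five atoms.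

New in the product: C2 is a quaternary carbon bearing S5, C8 is the terminal methylene of a vinyl group, and S5 is a sulfone sulfur with two oxygens drawn double and no configuration marked.

In this class one molecule passes through the saddle point; level, geometries and harmonic frequencies: B3LYP-D3(BJ)/def2-SVP, gas phase; both barriers count from the reactant at its lowest located minimum. At absolute zero the vibrations still hold energy, the zero-point energy; its change up to the saddle point corrects the electronic barrier. On this step a correction of -1.4 kcal/mol links the electronic barrier, 30.7 kcal/mol, to the barrier with zero-point energy, 29.3 kcal/mol. 98 of this class's steps give a median correction of -1.2 kcal/mol; their middle four fifths span -1.5 kcal/mol to -0.9 kcal/mol; the step told here lies inside that range. The rule to carry over: electronic barrier less 1.2 kcal/mol gives the barrier with zero-point energy, within 0.3 kcal/mol for at least four in five counted steps. Applied here the rule yields 29.5 kcal/mol, the calculation 29.3 kcal/mol; that leaves 0.2 kcal/mol, which is inside the margin.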